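`O=[C:8]1[O:14][C@H:7]2C[C@@H:5]12>>C1[CH:7]=[CH:5]1.O=[C:8]=[O:14]` is the first reaction, and I accept nothing about it until every labelled atom has been placed in the drawing. C8 is the carbonyl carbon of the reactant `O=[C:8]1[O:14][C@H:7]2C[C@@H:5]12`. It carries an unlabelled oxygen by a double bond and has two single bonds inside a ring, one to O14 and one to C5. O14 is the ring oxygen of the ester group, held between C8 and C7. C7 is a carbon with one hydrogen, joined to O14, to C5 and to an unlabelled methylene carbon. C5 is its neighbour, also with one hydrogen, joined to C8, to C7 and to the same methylene carbon. The rings can be checked by walking them. C8, O14, C7 and C5 close a ring of four atoms, a lactone. C7, C5 and the methylene carbon close a ring of three. The two rings share the edge between C7 and C5, and the molecule is bicyclic.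

What changes here? C8-C5 breaks and O14-C7 breaks. These are two opposite sides of the lactone ring. The two sides that remain are C8-O14, which rises to a double bond, and C7-C5, which rises to a double bond. No bond forms between atoms that were apart. One fragment is `O=[C:8]=[O:14]`, carbon dioxide, in which C8 holds both oxygens by double bonds. The other is `C1[CH:7]=[CH:5]1`, cyclopropene, which keeps the ring of three with its methylene carbon untouched. Every hydrogen stays on the carbon that bore it at the start. At the saddle point the reacting atoms form a ring of four.

`[H]/[N:9]=[N:3]\[C:10](=O)[N:13](N)[CH3:12]>>N[N:13]=[CH2:12].O=[C:10]=[N:3][NH2:9]` is the second reaction, and its atoms get the same check. The reactant `[H]/[N:9]=[N:3]\[C:10](=O)[N:13](N)[CH3:12]` is an open chain with no ring at all. N9 is the terminal nitrogen, with one hydrogen and a double bond to N3. N3 is joined by a single bond to C10. C10 is a carbonyl carbon with an unlabelled oxygen and a single bond to N13. N13 bears three groups: C10, an unlabelled amino group, and the methyl carbon C12. H12 is one of the three hydrogens on C12.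

In the second reaction N9-H12 forms, C12-H12 breaks and N13-C10 breaks. Along the chain, C12-N13 rises to a double bond, C10-N3 rises to a double bond, and N3-N9 drops to a single bond. The chain ends as `N[N:13]=[CH2:12]`, where C12 is a methylene end on N13 and the amino group is kept, and `O=[C:10]=[N:3][NH2:9]`, an isocyanate whose nitrogen N3 carries N9 as an amino group that now includes H12. The reacting atoms H12, C12, N13, C10, N3 and N9 form a ring of six at the saddle point.

Read off the drawings, the two are alike in several points. Each reactant has one carbonyl carbon, and in each that carbon ends as the middle atom between two double bonds. Each reactant gives two fragments, and in each two bonds break. They part in much else. The lactone is bicyclic and holds no nitrogen, while the chain holds four nitrogens and no ring. The chain also makes a new bond, which the lactone does without. On the matter of the hydrogen, in the second reaction a hydrogen is among the atoms whose bonds form or break, in the first reaction none is; both start from one molecule and end as more than one.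

Each barrier is counted from the minimum at the reactant end of the path; all stand at ωB97M-V/def2-TZVP on geometries from B3LYP-D3(BJ)/def2-SVP in the gas phase. A frequency calculation at B3LYP-D3(BJ)/def2-SVP gives the zero-point and thermal terms; the temperature is 298.15 K. The barrier of the first reaction, kind by kind, in kcal/mol: 54.7 (electronic energy), 51.1 (with zero-point energy), 51.7 (enthalpy), 50.3 (free energy, harmonic, 1 atm), 50.4 (free energy, low modes after Grimme, 1 M). The second reaction's barrier in kcal/mol: electronic energy 57.4; with zero-point energy 54.4; enthalpy 53.7; free energy (harmonic, 1 atm) 55.5; free energy (low modes after Grimme, 1 M) 55.4. From 1 atm to 1 M neither free-energy barrier moves: in each reaction one species becomes one saddle point. The low modes' treatment after Grimme moves the first reaction's barrier by +0.1 and the second's by -0.1 kcal/mol in the last step, apart from the standard state.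

For the lactone and the open chain in turn, zero-point energy shifts the first reaction's barrier by -3.6 and the second reaction's by -3.0 kcal/mol; 0.6 kcal/mol lies between the two steps, and the lower one is the first reaction's. Count the bonds to hydrogen off the drawings: four in the lactone and six in the chain, and among these six C12-H12 breaks and N9-H12 forms. By the calculation's own tally, above 2,500 cm-1 the first reaction has four modes in the reactant and four at the saddle point, the second six and five; in both the first count equals the number of bonds to hydrogen atoms. Sorted into two groups, the modes above 2,500 cm-1 move the first reaction's barrier by -0.1 and the second's by -4.0 kcal/mol: the second reaction's part is the lower by 3.9 kcal/mol; all other modes together move the first's by -3.5 and the second's by +1.0 kcal/mol. Against the run of pairs of this kind, of which 78 in 100 show it, the reaction with a hydrogen among the atoms whose bonds form or break does not have the lower zero-point step. Now each reaction is held against its own kind: -3.6 kcal/mol is the first reaction's zero-point step; the 2,894 reactions from one molecule with no hydrogen among the atoms whose bonds form or break, whose changing bonds close a ring of four, have a median of -1.9, with the first tenth at -3.3 and the last at -0.8 kcal/mol: it lies below the first. For the chain with its hydrogen H12, -3.0 kcal/mol is the second reaction's zero-point step; the 624 reactions from one molecule, where a hydrogen goes from carbon to nitrogen, have a median of -3.9, with the first tenth at -4.9 and the last at -3.1 kcal/mol: it lies above the last. With the release of carbon dioxide set beside the release of the isocyanate, the second reaction's barrier is the higher in both: by 2.7 kcal/mol in electronic energy and by 5.0 kcal/mol in free energy (low modes after Grimme, 1 M), a gap wider by 2.3 kcal/mol.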